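`C[C:6]1=[C:3](OC(F)(F)F)[C:9](=[O:1])[C:4](=[O:7])[O:8]1`

Two bonds are in question here, O8-C4 and C4-C9; look at them in the reaction as drawn: `C[C:6]1=[C:3](OC(F)(F)F)[C:9](=[O:1])[C:4](=[O:7])[O:8]1>>C[C:6]([C:3](OC(F)(F)F)=[C:9]=[O:1])=[O:8].[C-:4]#[O+:7]`. The step drawn here, read from left to right, is a loss of carbon monoxide from a furan-2,3-dione to an alpha-oxoketene.

What do you have on the left? One molecule, a five-membered ring with one oxygen among its ring atoms and two neighbouring carbonyl groups. On the right you have two molecules, the open-chain alpha-oxoketene and carbon monoxide. Which bonds are gone? O8-C4 breaks, and the ring opens at its oxygen. C4-C9 breaks as well, and C4 leaves with O7 as the small molecule. Which bonds are new? None between atoms that were apart: every bond on the right joins two atoms already bonded on the left. What you get is a new order for bonds already there. O8-C6 rises to a double bond, and O8 is now a ketone oxygen. C9-C3 rises to a double bond, C3-C6 drops to a single bond, and C9 is now the central carbon of the ketene. C4-O7, drawn double in the ring, is drawn triple in carbon monoxide, with a formal negative charge on C4 and a formal positive charge on O7. And what sits at the reacting atoms? C6 bears a methyl group, and C3 bears a trifluoromethoxy group.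

Each reaction energy is the difference between the separate, relaxed molecules of the two sides: what the product side has, less what the reactant side has; the level is B3LYP-D3(BJ)/def2-SVP in the gas phase, for geometries and harmonic frequencies too; the class is one in which one molecule becomes two; each species counts as an ideal gas at 1 atm, 298.15 K. This step's reaction energy: 26.1 kcal/mol in electronic energy, 10.7 kcal/mol in free energy; the correction is -15.4 kcal/mol. By itself the entropy term is -12.7 kcal/mol: each of the two products has translation and rotation of its own, where the one reactant had a single share; beside the entropy term stands -2.7 kcal/mol of zero-point energy and thermal enthalpy. Across all classes, over 8,144 computed steps in which one molecule becomes two (none larger than 24 non-hydrogen atoms), the corrections centre on a median of -15.1 kcal/mol, with four in five between -17.1 kcal/mol and -13.3 kcal/mol; a step of an unknown class can go by this: take 15.1 kcal/mol off its electronic reaction energy, give or take 2.0 kcal/mol. The margin is too narrow for some kinds of splitting, though, which take off about 18 kcal/mol. The 350 steps counted for this class have their median correction at -15.7 kcal/mol, and four in five of the corrections lie between -16.2 kcal/mol and -14.9 kcal/mol; this step's own correction lies inside that range. On a further step of the class the estimate of the reaction energy in free energy is its electronic reaction energy less 15.7 kcal/mol, give or take 0.8 kcal/mol (how far that range reaches from its median); neither margin says how accurate a reaction energy is at this level: each measures the spread of the correction. The coarser rule, worked on this step, gives 11.0 kcal/mol where the calculation has 10.7 kcal/mol: 0.3 kcal/mol apart, inside the coarser rule's margin of 2.0 kcal/mol. The class's rule on this step: 26.1 kcal/mol less 15.7 kcal/mol gives 10.4 kcal/mol, 0.3 kcal/mol from the computed 10.7 kcal/mol, inside the class's margin of 0.8 kcal/mol; the two estimates are equally close.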